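In the reaction `O=[N+]([O-])c1cccc([N+:3]([CH-:7][CH:2]=[CH2:9])=[CH2:8])c1>>O=[N+]([O-])c1cccc([N:3]2[CH:7]=[CH:2][CH2:9][CH2:8]2)c1`, nitrogen N3 carries three carbon groups: the methylene end C8, joined to it by a double bond; the carbon C7; and an aryl ring with a nitro group meta to N3. C7 bears one hydrogen and a vinyl group, whose inner carbon is C2 and whose terminal methylene carbon is C9. The formal positive charge sits on N3 and the formal negative charge on C7, which makes the reactant an azomethine ylide. Its chain of C8, N3, C7, C2 and C9 has a methylene carbon at each end. In the reaction these two ends join: C8-C9 forms and closes a ring through N3, C7, C2 and C9. In the same step, N3-C8 drops to a single bond, C2-C9 drops to a single bond, and C7-C2 rises to a double bond. The neutral product contains a new five-membered ring with one nitrogen atom. In it, C8 and C9 are methylene groups, C7 and C2 each bear one hydrogen, and N3 has no formal charge. Of this reaction's class 35 reactions are computed by us and summarised on a card (the numbers of one class's reactions, counted together); each is, as drawn, a 1,5-electrocyclisation of a C-vinyl azomethine ylide; without exception they start from an azomethine ylide with a CH2 end, a vinyl group as the only group on its other carbon and a carbon group other than methyl on nitrogen. A barrier counts from the minimum at the reactant end of the path; all energies are electronic, at ωB97M-V/def2-TZVP//B3LYP-D3(BJ)/def2-SVP in the gas phase. The card's barriers: median 8.1 kcal/mol; eight in ten from 7.6 kcal/mol to 9.4 kcal/mol. Estimating each member by the median of all the others gives a mean absolute error of 0.8 kcal/mol, and 89% of the members come out within two kcal/mol. For this reaction the estimate, the median of the other members, is 8.1 kcal/mol. For this reaction the calculation gives a barrier of 7.7 kcal/mol. This barrier lies at the lower edge of the span in which eight of ten of the card's barriers lie, within 0.1 kcal/mol of that end. At 0.4 kcal/mol too high, the estimate's miss is smaller than the card's mean error of 0.8 kcal/mol. At the saddle point, for C8-C9 the card's middle eight tenths run from 2.46 Å to 2.52 Å, the card's estimate is 2.49 Å, the calculated length 2.51 Å.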